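Notes to self on this rearrangement, starting from what is drawn. The reactant is `C[CH:6](O)[CH:1](C(N)[C:9](N)=[O:4])[OH:8]` and the product is `C[CH:6](O)[C:9](N)(C(N)[CH:1]=[O:8])[OH:4]`. C1 is a carbinol carbon: it carries the hydroxyl oxygen O8 with its proton H8. On one side of C1 sits C6, which bears a methyl group and a hydroxyl group of its own. On the other side sits a carbon with an amino group, and that carbon leads on to C9, the carbonyl carbon of a primary amide, with O4 as its oxygen.

What has to happen, read off the two drawings. C1-C6 breaks and C6-C9 forms, so C6 with its two groups moves from C1 to C9. O8-H8 breaks and O4-H8 forms, so the proton crosses from one oxygen to the other. C1-O8 rises to a double bond, leaving an aldehyde at C1. C9-O4 drops to a single bond, so C9 ends up with four single bonds: to the amide nitrogen, to the new hydroxyl group, to C6 and to the amino-bearing carbon. The reacting atoms form a ring of six atoms at the transition state.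

Before any numbers, the view from the structures alone. The forecaster reasoned that loss of H8 from O8 builds carbonyl character at C1 and that this loosens the bond to C6. It therefore expected the proton to leave O8 first and to settle on O4 only afterwards. The forecaster judged the product arrangement less stable than the starting diol amide, so the saddle point should lie toward the product side. It expected one continuous event with no intermediate. The forecaster thought that a carbon migrating through a cramped bridging arrangement, with no stabilisation of charge in the gas phase, should cost a lot of energy.

Conventions, so I do not mix things up afterwards: what follows is electronic energy at B3LYP-D3(BJ)/def2-SVP in the gas phase wherever nothing else is named, with each barrier counted from the minimum at the reactant end of the path. Also, bond orders are Wiberg bond orders in the IAO basis.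

Now walk the path from the reactant end. The thing to check at the opening point is where H8 stands between its two oxygens and how long the two bonds at C6 are: 25% into the stretch of the path in which the bonds change, the electronic energy at B3LYP-D3(BJ)/def2-SVP in the gas phase stands at 35.4 kcal/mol above the minimum at the reactant end of the path; C6-C9 is 2.52 Å long (bond order 0.02), O4-H8 is 1.62 Å long (0.14), C1-C6 is 1.93 Å long (0.79), O8-H8 is 0.99 Å long (0.73).

Next question: where is the top, and how high is it? On location, the transition state comes at 62% of the stretch of the path in which the bonds change. Position verdict: the blind forecast that the transition state would be late holds: judged by how far the bond changes have come, the transition state is late. The height of that top comes out as a 72.4 kcal/mol barrier in electronic energy above the minimum at the reactant end of the path at B3LYP-D3(BJ)/def2-SVP in the gas phase. A single-point energy on the same geometry puts it at a 79.2 kcal/mol barrier in electronic energy above the minimum at the reactant end of the path at ωB97M-V/def2-TZVP//B3LYP-D3(BJ)/def2-SVP in the gas phase. Regarding the height, the blind forecast of 48.0 kcal/mol for the barrier in electronic energy above the minimum at the reactant end of the path at B3LYP-D3(BJ)/def2-SVP in the gas phase came out 24.4 kcal/mol too low.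

Then the sequence of events. For the proton against the new carbon-carbon bond, along the path O4-H8 changes before C6-C9. For the two bonds to H8, the blind forecast that O8-H8 would change before O4-H8 along the path does not hold: along the path O8-H8 and O4-H8 change together.

On the number of stages: the forecast that the path would run in one stage holds: the path has a single stage.

Finally the product end, where the items to look at are C6 against its new partner C9 and its old partner C1: 98% into the stretch of the path in which the bonds change, the electronic energy at B3LYP-D3(BJ)/def2-SVP in the gas phase stands at 55.6 kcal/mol above the minimum at the reactant end of the path; C6-C9 is 1.86 Å long (bond order 0.77), O4-H8 is 0.98 Å long (0.78), C1-C6 is 2.68 Å long (0.02), O8-H8 is 1.81 Å long (0.08).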